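The bonds that have to be made and broken, by atom label, are read from the drawn reaction: `O=[c:3]1[o:2][c:9](-c2cccc(-c3ccncc3)c2)[n:6][s:5]1>>O=[C:3]=[O:2].c1cc(-c2ccncc2)cc([C:9]#[N+:6][S-:5])c1`.

The step drawn here, read from left to right, is a loss of carbon dioxide from a 1,3,4-oxathiazol-2-one to a nitrile sulfide.

Two bonds are lost, C9-O2 and S5-C3, and no new bond joins atoms that were separate in the reactant. Both belong to the five-membered ring of `O=[c:3]1[o:2][c:9](-c2cccc(-c3ccncc3)c2)[n:6][s:5]1`, whose atoms run C3, O2, C9, N6, S5 and back to C3. C3 is the carbonyl carbon of that ring: it carries a double-bonded oxygen outside the ring and has O2 and S5 as its ring partners. C9 is single-bonded to O2 and double-bonded to N6, and its third partner is a benzene ring. That benzene ring carries, meta to C9, a pyridine ring joined through the carbon opposite the pyridine nitrogen. S5 has two partners in the reactant, C3 and N6, and no atom of the reactant carries a formal charge.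

Two molecules stand on the product side. One is `O=[C:3]=[O:2]`, built from C3, O2 and the carbonyl oxygen of the ring. C3-O2 rises to a double bond in it. The other is `[S-:5][N+:6]#[C:9]c1cccc(-c2ccncc2)c1`, which holds C9, N6, S5 and the whole two-ring aryl group. C9-N6 rises to a triple bond. N6 carries a formal positive charge, and S5, now the end atom of the chain with N6 as its one partner, carries a formal negative charge.

The energies are electronic, in the gas phase; both levels are run on one set of geometries, from B3LYP-D3(BJ)/def2-SVP; by reaction energy is meant the difference between the separate, relaxed molecules of the two sides.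

At M06-2X/def2-TZVP this step's reaction energy is 17.6 kcal/mol; at ωB97M-V/def2-TZVP it is 22.3 kcal/mol: the reaction energy shifts by +4.7 kcal/mol.

For this class (261 counted steps), the shift has a median of +4.7 kcal/mol, eight of ten from +4.4 kcal/mol to +5.0 kcal/mol; among those counted, this step lies inside that span.

With a further step of this class in hand, add 4.7 kcal/mol to its reaction energy at M06-2X/def2-TZVP to estimate the one at ωB97M-V/def2-TZVP, with a margin of 0.3 kcal/mol, that span's farthest reach from its median; the margin tells how well the one level can stand in for the other in this class, not how accurate either is.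

Worked on this step, 17.6 kcal/mol plus 4.7 kcal/mol makes 22.3 kcal/mol: the value at ωB97M-V/def2-TZVP, to the tenth.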